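A: The forecaster saw the structures, the list of changing bonds, the level and the medium. It saw no number of the calculation.

B: Show me the step.

A: `Clc1cc2c(c(Cl)c1)S(N(Cc1c(C(F)(F)F)cccc1)[C@H](C(O)=O)N2[C:6](=[O:7])[O:3][C:1](C)([CH3:8])C)(=O)=O>>C[C:1](=[CH2:8])C.N1([C:6](=[O:3])[OH:7])[C@H](N(S(=O)(=O)c2c1cc(cc2Cl)Cl)Cc1ccccc1C(F)(F)F)C(O)=O`

B: What class is it?

A: The drawing shows a loss of isobutene from a tert-butyl carbamate.

B: What can be read off the drawing?

A: O7-H8 forms, and C1-O3 and C8-H8 break. C6-O7 turns into a single bond, O3-C6 rises to a double bond, and C1-C8 becomes double.

B: What did the forecaster make of that?

A: The forecaster pictured one cyclic step in which O7 would take a hydrogen from a methyl group and C1-O3 would break. It expected a strongly polarised transition state, with C1 like a tertiary cation paired with a carbamate-like anion.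

B: And the substituents on the nitrogen?

A: The forecaster reasoned that the lone pair of the nitrogen on C6 would be less available to the carbonyl, because the aryl ring would be electron-poor. It argued that this would help the ionic cleavage, but that it would make O7 less basic. The forecaster judged that the net effect would be some lowering of the barrier against an ordinary tert-butyl carbamate. It reasoned that nothing in the gas phase would stabilise the charge separation.

B: What about the moving hydrogen?

A: The forecaster expected H8 near the middle of its transfer. It thought that a cation-like carbon framework would leave C8-H8 much stretched. O7-H8 should be slightly longer than C8-H8, because the less basic oxygen would be a poorer acceptor.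

B: How high is the barrier, then?

A: The source of both geometries and energies is the neural network potential OrbMol v2. The potential imitates ωB97M-V in def2-TZVPD. A small network trained on related steps at the potential's target DFT level corrected the electronic energies. Barriers start from the reactant-side minimum, in gas-phase electronic energy. The step has a barrier that comes to 38.8 kcal/mol. The blind guess of 37.0 kcal/mol for the barrier lies 1.8 kcal/mol under the calculated value. One initial conformer lies behind the barrier.

B: And the two sides of the reaction?

A: The reaction as drawn has an energy of reaction of 10.2 kcal/mol between the minima at either end, with the products together as one complex.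

B: Now the geometry. What are the breaking bonds like in the reactant?

A: The reactant has C1-O3 measuring 1.48 Å at the reactant end and a C8-H8 distance of 1.09 Å at the start of the path.

B: And the heavy atoms at the saddle point?

A: The saddle point has C1-O3 of length 2.26 Å at the saddle. The Wiberg bond orders are those of GFN2-xTB. The heavy-atom bonds show a C1-O3 bond order of 0.15 in the transition structure, a C6-O7 bond order of 1.38 and an O3-C6 bond order of 1.49. Beside them stands a C1-C8 bond order of 1.36. The two bonds to H8 show a C8-H8 bond order of 0.56 and an O7-H8 bond order of 0.25.

B: How long is C8-H8 there?

A: The transition state has a C8-H8 distance of 1.24 Å at the saddle point. The guess of 1.30 Å for C8-H8 is 0.06 Å longer than the calculated value.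

B: And on the oxygen side?

A: The product has O7-H8 at 0.98 Å in the path's last minimum. The transition state has an O7-H8 length of 1.44 Å. The forecast of 1.33 Å for O7-H8 is 0.11 Å shorter than the calculated value. Zero-point energy is left out of the electronic energies, and a hydrogen moves in this step.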